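Read the groups off the reacting atoms in `C=C1[N:7](C)[C:1]1(N)[CH:8]=[C:3]=[O:6]>>C=C1[N:7](C)[C:3](=[O:6])[CH:8]=[C:1]1N`: C1 bears an amino group, N7 bears a methyl group, and C8 bears one hydrogen. A class means here the same pattern of bonds that form, break or change their order, between the same elements; its members are steps of two public data sets, computed anew.

What is the reactant? It is an aziridine with a ketene chain on one ring carbon and a methylene group on the other. The three ring atoms are N7, C1 and the carbon that carries the methylene group. Now look at C1. It has no hydrogen, and its four neighbours are N7, the other ring carbon, the nitrogen of the amino group and C8. From C8 the chain runs by a double bond to C3, and C3 is doubly bonded to O6: that is the ketene unit. N7 has three neighbours, namely C1, the ring carbon with the methylene group, and the carbon of the methyl group. What lies between N7 and C3 as drawn? Two atoms, C1 and C8.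

Which bonds change? N7-C3 forms and N7-C1 breaks, so the three-membered ring opens and the nitrogen ends up on the ketene carbon. In the same step, C3-C8 drops to a single bond and C1-C8 rises to a double bond. At the saddle point, N7, C1, C8 and C3 form a ring of four reacting atoms, and the bond C3-O6 lies outside it.

And the product? It is a five-membered lactam, with the methylene group on the ring carbon next to N7. C3 is now the carbonyl carbon, bonded to N7, C8 and O6, and C1 bears the amino group and a double bond to C8.

Counted from the minimum at the reactant end of the path: electronic energies, gas phase, geometries from B3LYP-D3(BJ)/def2-SVP throughout. This step's barrier is 7.4 kcal/mol at B3LYP/def2-SVP and 7.4 kcal/mol at B3LYP-D3(BJ)/def2-SVP: it moves by 0.0 kcal/mol. In its class, 181 steps computed alike, the same change comes to -0.4 kcal/mol in the median and to between -1.1 kcal/mol and +0.1 kcal/mol in eight of ten: this step lies inside that span. The class's median move, -0.4 kcal/mol, is small: what counts on a next step of this class computed alike is the allowance: the barrier at B3LYP/def2-SVP with the median added came within 0.7 kcal/mol of the barrier at B3LYP-D3(BJ)/def2-SVP in eight of ten or more of these steps. For this step the sum is 7.0 kcal/mol and the barrier at B3LYP-D3(BJ)/def2-SVP 7.4 kcal/mol: 0.4 kcal/mol apart, within the allowance; with nothing added the two barriers lie 0.0 kcal/mol apart; this step is one of the 181 steps counted.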